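The forecaster could see the structures, the bonds that change, the level and the medium, and it could see no number of the calculation. You start from the same place, with the step itself: `Cl/[CH:6]=[CH:1]/[CH:5]=[CH:9]/CCCC[CH:8]=[CH2:3]>>Cl[C@H:6]1[CH2:3][C@@H:8]2CCCC[C@H:9]2[CH:5]=[CH:1]1`.

The step drawn here, read from left to right, is an intramolecular Diels-Alder reaction.

What can you read off the drawing? C6 carries the chlorine, and C6, C1, C5 and C9 make up the diene. C9 also carries a chain of four carbons that ends at C8, and C8-C3 is a terminal alkene. Two bonds form, C9-C8 and C6-C3. C5-C1 rises to a double bond, and C9-C5, C1-C6 and C8-C3 each drop to a single bond. The product has two six-membered rings sharing one bond, and the ring that carries the chlorine also holds the remaining double bond. The ring fusion at the saddle point is trans.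

How would you reason from there with no computer? The forecaster expected C9-C8 to be the more advanced partial bond because the tether would keep those two carbons close. C6-C3 was expected to trail because the tether would give that bond no assistance. The forecaster judged the chlorine a weak perturbation of the diene. It reasoned that the electronic activation would be weak with no electron-withdrawing group on the dienophile. The tether was expected to lower the barrier relative to the intermolecular case, and freezing that flexible tether was expected to raise it. The forecaster reasoned that two partial bonds with the pi systems only partly disrupted would sit roughly midway along the path. It concluded that the transition state would be central.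

Now to the calculation, and one convention ahead of any energy: energies are given in electronic energy at ωB97M-V/def2-TZVP//B3LYP-D3(BJ)/def2-SVP in the gas phase and a barrier is counted from the minimum at the reactant end of the path, unless something else is named.

How high is the climb? Level after level on the same structures (the saddle point and the minima on both sides, from B3LYP-D3(BJ)/def2-SVP), the barrier in electronic energy above the minimum at the reactant end of the path in the gas phase reads 16.0 kcal/mol at B3LYP-D3(BJ)/def2-SVP, 21.3 kcal/mol at B3LYP/6-31G(d), 18.9 kcal/mol at B3LYP-D3(BJ)/def2-TZVP, 22.4 kcal/mol at ωB97X-D/6-311+G(d,p) and 22.0 kcal/mol at ωB97M-V/def2-TZVP. The blind forecast of 27.0 kcal/mol for the barrier in electronic energy above the minimum at the reactant end of the path at ωB97M-V/def2-TZVP//B3LYP-D3(BJ)/def2-SVP in the gas phase came out 5.0 kcal/mol too high.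

And the step as a whole? The calculation ends on a reaction energy of -49.5 kcal/mol at ωB97M-V/def2-TZVP//B3LYP-D3(BJ)/def2-SVP in the gas phase, in electronic energy, between the minima at the two ends of the path.

Next, the geometry of the saddle point. What about C9-C8? The optimised structure has C9-C8 measuring 2.29 Å at the transition state. The forecast of 2.20 Å for C9-C8 came out 0.09 Å too short, which counts as a hit.

And C6-C3? In the same structure you find C6-C3 measuring 2.25 Å. The forecast of 2.32 Å for C6-C3 came out 0.07 Å too long, which counts as a hit. Set side by side, C6-C3 at the transition state, 2.25 Å, is shorter than C9-C8, 2.29 Å. For scale, the product end has C9-C8 measuring 1.54 Å at the product end of the path and C6-C3 measuring 1.53 Å.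

Lengths are one measure, and bond orders are the next: bond orders are Wiberg bond orders in the IAO basis and charges are IAO charges, at B3LYP-D3(BJ)/def2-SVP. The two new bonds stand with C9-C8 with a bond order of 0.32 at the transition state and C6-C3 with a bond order of 0.35. Along the diene, the same structure has C5-C1 with a bond order of 1.37, C9-C5 with a bond order of 1.50 and C1-C6 with a bond order of 1.48. The alkene of the tether shows C8-C3 with a bond order of 1.55.

How far along is each new bond? C9-C8 stands at 33% of its change in bond order, and C6-C3 stands at 34% of its change in bond order. C6-C3 and C9-C8 are about equally far along at the transition state. The two forming bonds have made 34% of their change in bond order on average at the transition state. The path runs in one stage.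

Where on the path, then, does the saddle point sit? The blind forecast that the transition state would be central does not hold: this is an early transition state.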